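Put yourself in the forecaster's chair. It had the structures in front of it, the bonds that change, the level, the medium and the question; it had no number from the calculation. You have the same view now. Start with the drawing: `CC(C)(C)[S:9][O:4][CH2:6][C:1]#[C:3]C#N>>CC(C)(C)[S@@:9](=[O:4])[C:3](C#N)=[C:1]=[CH2:6]`. The step drawn here, read from left to right, is a [2,3]-sigmatropic rearrangement of a propargylic sulfenate to an allenyl sulfoxide.

Read the left side with me. S9 carries a tert-butyl group and is bonded to O4. O4 is bonded to the methylene carbon C6, C6 to C1, and C1 is triple-bonded to C3, which carries the cyano group. Now the right side. S9 is bonded to C3, O4 stands double-bonded on S9, and C3, C1 and C6 form a row joined by two double bonds. So C3-S9 forms and C6-O4 breaks, and the reacting atoms form a ring of five atoms at the transition state.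

What can you reason from that alone? The forecaster reasoned that the cyano group would pull electron density from the alkyne. It reasoned, mistakenly, that C3 would then be the electrophilic end for a sulfur lone pair to attack; the cyano group in fact makes the far carbon, C1, the electrophilic end. The forecaster argued from its mistaken premise that the cyano group should ease the step. The forecaster inferred a definite barrier from this. And the bonds at the top of the climb? The forecaster expected a soft sulfur to engage from far out, so C3-S9 should stay long. It also expected C6-O4 to be stretched past its normal length. The forecaster concluded that the transition state should be central, with one bond partly formed and the other partly broken.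

Now open the calculation. How high is the climb? Unless the sentence names something else, read every energy as electronic energy at ωB97M-V/def2-TZVP on geometries from B3LYP-D3(BJ)/def2-SVP in the gas phase and every barrier as measured from the reactant at its lowest located minimum. With the saddle point and the minima on both sides kept as optimised at B3LYP-D3(BJ)/def2-SVP, the barrier in electronic energy above the reactant at its lowest located minimum in the gas phase comes to 19.3 kcal/mol at B3LYP-D3(BJ)/def2-SVP, 17.2 kcal/mol at B3LYP-D3(BJ)/6-31G(d), 24.6 kcal/mol at ωB97X-D/def2-SVP, 19.1 kcal/mol at ωB97X-D/def2-TZVP and 19.3 kcal/mol at ωB97M-V/def2-TZVP. The blind forecast of 19.0 kcal/mol for the barrier in electronic energy above the reactant at its lowest located minimum at ωB97M-V/def2-TZVP//B3LYP-D3(BJ)/def2-SVP in the gas phase lies 0.3 kcal/mol under the calculated value and counts as a hit.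

What shape does the path have? The path runs in one stage. At its other end stands a reaction energy of -3.7 kcal/mol in electronic energy between the reactant and the product, each at its lowest located minimum at ωB97M-V/def2-TZVP//B3LYP-D3(BJ)/def2-SVP in the gas phase.

Next, the bonds themselves. Take the new bond on sulfur. The path closes with C3-S9 measuring 1.88 Å at the product end of the path, and the saddle point has C3-S9 measuring 2.26 Å at the transition state. The forecast of 2.40 Å for C3-S9 is 0.14 Å longer than the calculated value and counts as a hit.

And the carbon-oxygen bond that breaks? The path opens with C6-O4 measuring 1.42 Å at the reactant end of the path, and the saddle point has C6-O4 measuring 1.84 Å at the transition state. The forecast of 1.95 Å for C6-O4 is 0.11 Å longer than the calculated value and counts as a hit.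

That leaves the look of the transition state, and for that you need a scale. By bond order is meant the Wiberg bond order in the IAO basis, by charge the IAO charge, at B3LYP-D3(BJ)/def2-SVP. Look at the two bonds you have just measured: the optimised structure has C3-S9 with a bond order of 0.43 at the transition state and C6-O4 with a bond order of 0.51. Around the ring you then read C1-C6 with a bond order of 1.41, O4-S9 with a bond order of 1.12 and C3-C1 with a bond order of 2.15.

What about the charges on sulfur and oxygen? The reactant carries S9 with a charge of 0.28 e at the reactant end of the path and O4 with a charge of -0.49 e. The transition state carries S9 with a charge of 0.68 e at the transition state and O4 with a charge of -0.63 e.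

So how far along is the structure? C3-S9 stands at 56% of its change in bond order, and C6-O4 stands at 48% of its change in bond order. On average the two forming and breaking bonds stand at 52% of their change in bond order, with a synchronicity of 0.92 at the transition state. The blind forecast that the transition state would be central holds: this is a central transition state.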